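`[BH3-:9][NH3+:4].FC(F)[C:8](C1OCCO1)=[O:1]`

H4-O1 and H9-C8 have to be made, and H4-N4 and B9-H9 have to be broken, in the reaction as drawn: `[BH3-:9][NH3+:4].FC(F)[C:8](C1OCCO1)=[O:1]>>[BH2:9][NH2:4].FC(F)[C@H:8](C1OCCO1)[OH:1]`. As drawn, from left to right, this step is a transfer of two hydrogens from an amine borane to a carbonyl group. The amine borane `[BH3-:9][NH3+:4]` is drawn with a formal negative charge on B9 and a formal positive charge on N4, and these two atoms are bonded to each other. Three hydrogens stand on each of them: H9 is the one on B9 whose bond breaks, and H4 is the one on N4 whose bond breaks. The other molecule on the left, `[O:1]=[C:8](C(F)F)C1OCCO1`, is a ketone with C8 as its carbonyl carbon and O1 as its carbonyl oxygen. A difluoromethyl group stands on C8. The second group on C8 is a five-membered dioxolane ring with two oxygens, joined through the ring carbon that lies between them. The new bonds lie at the two ends of the carbonyl group, H9-C8 at the carbon and H4-O1 at the oxygen, and C8-O1 drops to a single bond. The ketone becomes the secondary alcohol `[OH:1][C@H:8](C(F)F)C1OCCO1`, in which C8 is a stereocentre, drawn as one configuration. Beside it stands `[BH2:9][NH2:4]`, with no formal charge on B9 or N4. In this class two molecules become two others; for both reaction energies the reactant side's energy is taken off the product side's: a difference between the separate, relaxed molecules of the two sides; everything here is at B3LYP-D3(BJ)/def2-SVP in the gas phase, the geometries and harmonic frequencies too; 298.15 K, every species an ideal gas at 1 atm. This step's reaction energy: -31.6 kcal/mol in electronic energy, -29.3 kcal/mol in free energy; the correction is +2.3 kcal/mol. By itself the entropy term is +0.9 kcal/mol: no molecule is gained or lost, so little free motion is traded for vibration or back; the rest of the correction, +1.4 kcal/mol, is zero-point energy and thermal enthalpy. For the 2,071 computed steps of whatever class in which two molecules become two others, the largest with 23 non-hydrogen atoms, the corrections centre on a median of +1.9 kcal/mol, with four in five between +0.1 kcal/mol and +3.7 kcal/mol; for a similar step of a class not counted here: add 1.9 kcal/mol to its electronic reaction energy; margin 1.8 kcal/mol. A step run backwards has the opposite correction, though, so that estimate holds only for steps like those counted. Counting this class alone, 296 steps give a median correction of +2.2 kcal/mol, four in five between +1.1 kcal/mol and +2.9 kcal/mol; this step lies inside that range. With the class known, add 2.2 kcal/mol to a further step's electronic reaction energy to get the one in free energy, with a margin of 1.1 kcal/mol, that range's farthest reach from its median; such a margin covers the correction alone and says nothing of how accurate either reaction energy is. For this step the coarser estimate is -29.7 kcal/mol, the computed value -29.3 kcal/mol: 0.4 kcal/mol away, inside the coarser rule's margin of 1.8 kcal/mol. The class's rule on this step: -31.6 kcal/mol plus 2.2 kcal/mol gives -29.4 kcal/mol, 0.1 kcal/mol from the computed -29.3 kcal/mol, inside the class's margin of 1.1 kcal/mol; on this step the class's rule is the closer of the two.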